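Begin, as always, with what is drawn on the board: `OCc1c(oc(=O)c(c1OC)CO)/[CH:2]=[CH:7]/C(=O)OC.[CH:5]1=[CH:8]C[CH:1]=[CH:3]1.C1C(CCCC1)NC(=S)Nc1cc(C(F)(F)F)cc(C(F)(F)F)c1>>C(O)c1c(oc([C@@H:2]2[C@H:8]3[CH:5]=[CH:3][C@H:1](C3)[C@H:7]2C(OC)=O)c(c1OC)CO)=O.N(c1cc(cc(C(F)(F)F)c1)C(F)(F)F)C(NC1CCCCC1)=S`. What can you read off it? In the substrate, C7 and C2 are joined by a double bond. C7 carries the ester group, and C2 carries a six-membered pyrone ring. The cyclopentadiene has a double bond C8-C5, a double bond C3-C1, and a methylene group closing its five-membered ring. The aryl cyclohexyl thiourea appears unchanged on both sides. And in the product? Two bonds have formed, C2-C8 and C7-C1. C7-C2, C8-C5 and C3-C1 each drop to a single bond, and C5-C3 becomes a double bond.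

The reaction is a Diels-Alder reaction of an unsaturated carbonyl compound with a thiourea beside it.

Now put yourself in the place of someone with no calculation at hand. The forecaster was given the structures, the changing bonds, the method and the questions, but no number. What would you guess for the barrier? The forecaster reasoned that the ester group and the pyrone ring would each act as an acceptor on the alkene. It expected this double pull and the ring-locked diene to bring the barrier down. The forecaster argued that counting from partners lying together should push the figure up again.

And the two new bonds? The forecaster judged the pyrone ring to be the better acceptor, since it should delocalize developing negative charge from C2 into its lactone carbonyl. It thought binding of the thiourea at that carbonyl would strengthen the pull. The forecaster concluded that C7 would be the more electrophilic end. It also expected the pyrone ring to hinder approach at C2. The forecaster therefore expected C7-C1 to be the shorter forming bond and C2-C8 the longer one.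

Now for the numbers.

The neural network potential OrbMol v2 provided structures and energies. The potential imitates ωB97M-V with def2-TZVPD. A small network trained on like steps at the potential's target DFT level corrected geometries and energies alike.

For the energies, gas-phase electronic energy is meant, measured from the starting minimum; at the start of the path the molecules lie together as a single complex.

How high is the climb? The transition state comes with a barrier of 16.4 kcal/mol. The blind forecast of 14.0 kcal/mol for the barrier was 2.4 kcal/mol too low. For the step as a whole, the calculation reports an energy of reaction of -24.7 kcal/mol, from one end of the path to the other, with the products together as one complex. A single arrangement and conformer of the partners was followed, and a lower one is not ruled out.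

How long are the new bonds in the product? The computed structure has a C2-C8 separation of 1.57 Å at the product end and C7-C1 at 1.57 Å at the end of the path.

Let us turn to the saddle point. Bond orders are Wiberg values, taken from GFN2-xTB. What about the carbon-carbon bonds of the reactants? The alkene part shows a bond order of 1.40 for C7-C2 at the transition state. The cyclopentadiene ring shows a bond order of 1.43 for C8-C5, a bond order of 1.40 for C5-C3 and a bond order of 1.48 for C3-C1.

Take the new bond C2-C8 next. The saddle point gives a bond order of 0.34 for C2-C8. Its geometry has a C2-C8 length of 2.14 Å at the saddle point; the forecast of 2.38 Å for C2-C8 was 0.24 Å too long.

And the other new bond? The saddle point gives a bond order of 0.26 for C7-C1. The same structure has a C7-C1 length of 2.31 Å in the transition state. On this bond, the guess of 2.10 Å for C7-C1 turned out 0.21 Å too short. Not drawn is a hydrogen bond at all three points, from a hydrogen on nitrogen of the aryl cyclohexyl thiourea to a carbonyl oxygen (two bonds from C7).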